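Let me write the step down: `CC(=O)c1ccc([C@H:8]2[CH2:4][CH:6]=[N:7]2)cc1>>CC(=O)c1ccc(/[CH:8]=[N:7]\[CH:6]=[CH2:4])cc1`. C4-C8 breaks. C6-N7 drops to a single bond. C4-C6 rises to a double bond. N7-C8 rises to a double bond. No new connection appears between atoms. The drawn ring has four atoms, and the product is an open chain. In that chain N7 stands between C8 and C6, and C4 is the terminal methylene end. The aromatic ring with its acetyl group stays on C8. C8 is a drawn stereocentre in the reactant and has none in the product.

The step drawn here, read from left to right, is a four-electron ring opening of a 1-azetine.

How high is the saddle point between these two structures? And which number do I mean when I say the barrier? One saddle point can carry several correct numbers, so I fix the kind of energy and the zero before quoting anything. I also want to know how the two ends of the path compare.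

I begin with the bare electronic energy. What follows is electronic energy at ωB97M-V/def2-TZVP on geometries from B3LYP-D3(BJ)/def2-SVP in the gas phase wherever nothing else is named, with each barrier counted from the reactant at its lowest located minimum. On that footing the step faces a 39.0 kcal/mol barrier in electronic energy above the reactant at its lowest located minimum at ωB97M-V/def2-TZVP//B3LYP-D3(BJ)/def2-SVP in the gas phase.

That is my starting rung, and I move on from it one term at a time. Zero-point energy is the next term. The calculation gives a 37.1 kcal/mol barrier in electronic energy with zero-point energy above the reactant at its lowest located minimum at ωB97M-V/def2-TZVP//B3LYP-D3(BJ)/def2-SVP in the gas phase. Thermal terms come now, and I take enthalpy. For this kind of energy I write down a 37.1 kcal/mol barrier in enthalpy above the reactant at its lowest located minimum at ωB97M-V/def2-TZVP//B3LYP-D3(BJ)/def2-SVP in the gas phase.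

The free energy of activation is the gap in Gibbs energy between the saddle point and the reactant, the quantity that enters a rate constant. With every mode treated as harmonic, the step carries a 37.6 kcal/mol barrier in free energy (harmonic, 1 atm) above the reactant at its lowest located minimum at ωB97M-V/def2-TZVP//B3LYP-D3(BJ)/def2-SVP in the gas phase.

What happens when the low modes get their own treatment? Here I note a 37.3 kcal/mol barrier in free energy (low modes after Grimme, 1 atm) above the reactant at its lowest located minimum at ωB97M-V/def2-TZVP//B3LYP-D3(BJ)/def2-SVP in the gas phase.

The standard state is the final setting on my list. Moving it, I note a 37.6 kcal/mol barrier in free energy (harmonic, 1 M) above the reactant at its lowest located minimum at ωB97M-V/def2-TZVP//B3LYP-D3(BJ)/def2-SVP in the gas phase for the harmonic treatment. For the Grimme treatment I note a 37.3 kcal/mol barrier in free energy (low modes after Grimme, 1 M) above the reactant at its lowest located minimum at ωB97M-V/def2-TZVP//B3LYP-D3(BJ)/def2-SVP in the gas phase.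

That settles the barrier, and I turn to where the step leads.

The step has a reaction energy in electronic energy between the minima at the two ends of the path at B3LYP-D3(BJ)/def2-SVP in the gas phase that comes to -6.8 kcal/mol.

The calculation has a reaction energy in electronic energy between the minima at the two ends of the path at ωB97M-V/def2-TZVP//B3LYP-D3(BJ)/def2-SVP in the gas phase that comes to -0.9 kcal/mol.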